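What has to change for `CO[c:1]1[cH:7][cH:4]o[cH:6]1` and `[CH2:8]=[CH:3][N+](=O)[O-]` to become `CO[C:1]1=[CH:7][C@@H:4]2O[C@H:6]1[CH2:8][C@H:3]2[N+](=O)[O-]`? Two bonds form: C4-C3 forms, and C6-C8 forms. Inside the furan ring, C4-C7 drops to a single bond and C1-C6 drops to a single bond, while C7-C1 rises to a double bond. In the nitroalkene, C3-C8 drops to a single bond. The methoxy group stands on C1 and the nitro group on C3. The reacting atoms form a ring of six atoms at the transition state, and its shape is exo.

How high is this saddle point? A sceptic has to ask what the word barrier is tied to: which kind of energy, which starting point, which level. A convention comes before any value: what follows is electronic energy at ωB97M-V/def2-TZVP on geometries from B3LYP-D3(BJ)/def2-SVP in the gas phase wherever nothing else is named, with each barrier counted from the separated molecules. Under that convention the calculation gives a barrier of 12.9 kcal/mol in electronic energy above the separated molecules at ωB97M-V/def2-TZVP//B3LYP-D3(BJ)/def2-SVP in the gas phase.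

From where else can the count begin? With the other starting point, the same saddle point has a barrier of 16.1 kcal/mol in electronic energy above the complex of the two partners at ωB97M-V/def2-TZVP//B3LYP-D3(BJ)/def2-SVP in the gas phase. How far apart do the two zeros lie at the geometry's own level? There, counted from the complex of the two partners the barrier in electronic energy at B3LYP-D3(BJ)/def2-SVP in the gas phase is 5.3 kcal/mol higher than counted from the separated molecules. One caution: in a basis of this size each partner borrows the other's basis functions once the two are close, which lowers the complex and the transition state by a few kcal/mol against the separated molecules (basis-set superposition).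

What do other levels make of the same geometries? Side by side, with the saddle point and the minima on both sides kept as optimised at B3LYP-D3(BJ)/def2-SVP, the barrier in electronic energy above the separated molecules in the gas phase comes to 8.6 kcal/mol at B3LYP-D3(BJ)/def2-SVP, 9.9 kcal/mol at M06-2X/6-311+G(d,p), 8.9 kcal/mol at M06-2X/6-31G(d), 5.1 kcal/mol at PBE0-D3(BJ)/def2-SVP and 12.9 kcal/mol at ωB97M-V/def2-TZVP. How does each stand against the level of the geometry? For one hybrid, set against B3LYP-D3(BJ)/def2-SVP, PBE0-D3(BJ)/def2-SVP//B3LYP-D3(BJ)/def2-SVP lowers the barrier, counted from the separated molecules, by 3.5 kcal/mol, both in electronic energy in the gas phase. With a second functional in its small basis, set against B3LYP-D3(BJ)/def2-SVP, M06-2X/6-31G(d)//B3LYP-D3(BJ)/def2-SVP moves the barrier, counted from the separated molecules, by 0.3 kcal/mol, which counts as about the same, both in electronic energy in the gas phase. In its extended basis, set against B3LYP-D3(BJ)/def2-SVP, M06-2X/6-311+G(d,p)//B3LYP-D3(BJ)/def2-SVP raises the barrier, counted from the separated molecules, by 1.3 kcal/mol, both in electronic energy in the gas phase.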